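`CNC(=O)[C@@H:3]([CH:9]=[CH2:2])[O:7][C:8](N(C)C)=[CH2:5]`

Six atoms, C2, C9, C3, O7, C8 and C5, form the ring at the saddle point of this step: `CNC(=O)[C@@H:3]([CH:9]=[CH2:2])[O:7][C:8](N(C)C)=[CH2:5]>>CNC(=O)/[CH:3]=[CH:9]\[CH2:2][CH2:5][C:8](N(C)C)=[O:7]`. The step drawn here, read from left to right, is a Claisen-type [3,3]-sigmatropic rearrangement of an allyl vinyl or allyl aryl ether, sulfide or amine.

Reading the drawing from left to right, C3 carries the methylamide group, the double bond between C9 and C2, and O7. O7 links on to C8, which bears a dimethylamino group and the methylene end C5. C5-C2 forms and O7-C3 breaks. C8-O7 rises to a double bond, as does C3-C9, while C5-C8 and C9-C2 each drop to a single bond. The drawn product is an open chain with an amide at each end. At the saddle point the six atoms lie roughly as in the chair form of cyclohexane.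

The saddle point and the minima on both sides were optimised at B3LYP-D3(BJ)/def2-SVP in the gas phase, and three other levels are single points on those structures. Handed a barrier, a synthetic chemist asks which level it belongs to. How high is the climb at each level, how much energy does the whole step release, and how far apart do the levels stand?

Energies are given in electronic energy at B3LYP-D3(BJ)/def2-SVP in the gas phase and a barrier is counted from the reactant at its lowest located minimum, unless something else is named. For the climb to the saddle point, the calculation finds a barrier that comes to 20.8 kcal/mol in electronic energy above the reactant at its lowest located minimum at B3LYP-D3(BJ)/def2-SVP in the gas phase. The next single point has a barrier that comes to 24.3 kcal/mol in electronic energy above the reactant at its lowest located minimum at B3LYP/6-31G(d)//B3LYP-D3(BJ)/def2-SVP in the gas phase. Then comes a barrier that comes to 27.8 kcal/mol in electronic energy above the reactant at its lowest located minimum at M06-2X/6-311+G(d,p)//B3LYP-D3(BJ)/def2-SVP in the gas phase. The remaining single point has a barrier that comes to 28.4 kcal/mol in electronic energy above the reactant at its lowest located minimum at ωB97M-V/def2-TZVP//B3LYP-D3(BJ)/def2-SVP in the gas phase.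

Now the far end of the step, the open-chain product. The optimisation's own level has a reaction energy that comes to -38.4 kcal/mol in electronic energy between the reactant and the product, each at its lowest located minimum at B3LYP-D3(BJ)/def2-SVP in the gas phase. Next stands a reaction energy that comes to -39.1 kcal/mol in electronic energy between the reactant and the product, each at its lowest located minimum at B3LYP/6-31G(d)//B3LYP-D3(BJ)/def2-SVP in the gas phase. The third entry is a reaction energy that comes to -34.9 kcal/mol in electronic energy between the reactant and the product, each at its lowest located minimum at M06-2X/6-311+G(d,p)//B3LYP-D3(BJ)/def2-SVP in the gas phase. The list closes with a reaction energy that comes to -35.6 kcal/mol in electronic energy between the reactant and the product, each at its lowest located minimum at ωB97M-V/def2-TZVP//B3LYP-D3(BJ)/def2-SVP in the gas phase.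

Back to the climb, with each single point set against the level that produced the structures. In electronic energy in the gas phase, the change from B3LYP-D3(BJ)/def2-SVP to B3LYP/6-31G(d)//B3LYP-D3(BJ)/def2-SVP raises the barrier, counted from the reactant at its lowest located minimum, by 3.5 kcal/mol. For the next level, in electronic energy in the gas phase, the change from B3LYP-D3(BJ)/def2-SVP to M06-2X/6-311+G(d,p)//B3LYP-D3(BJ)/def2-SVP raises the barrier, counted from the reactant at its lowest located minimum, by 7.0 kcal/mol. And for the remaining one, in electronic energy in the gas phase, the change from B3LYP-D3(BJ)/def2-SVP to ωB97M-V/def2-TZVP//B3LYP-D3(BJ)/def2-SVP raises the barrier, counted from the reactant at its lowest located minimum, by 7.6 kcal/mol.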